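We start with what sits on the reacting atoms in `CC[N+:9](=[CH2:5])[O-:2].CC(=O)OC[C:4]#[C:8]C>>CC[N:9]1[CH2:5][C:4](COC(C)=O)=[C:8](C)[O:2]1`. C5 is a bare methylene end, double-bonded to N9. N9 carries the ethyl group and O2, with the formal plus charge on N9 and the formal minus charge on O2. In the other molecule, C4 and C8 share the triple bond; C4 bears a methylene arm that ends in the ester group, and C8 bears a methyl group.

As drawn, from left to right, this step is a 1,3-dipolar cycloaddition of a nitrone to an alkyne.

Two bonds form, C5-C4 and O2-C8. C5-N9 drops to a single bond, and C4-C8 stays in the ring as a double bond. The ring drawn on the right has five atoms.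

How high is the climb? From these structures one would expect a moderate electronic match between the partners. The forecaster reasoned that neither group on the triple bond would withdraw strongly through conjugation. The barrier should then lie above that of an alkyne activated by a conjugated ester. An internal alkyne should also hinder the approach at both ends. The forecaster reasoned that swapping the triple bond and the nitrone's pi system for two sigma bonds and an alkene should be strongly exothermic. It thought the weak nitrogen-oxygen single bond of the product would temper that gain.

Now we need energies, and we fix the terms: unless something else is named, barriers are counted from the separated molecules and given in electronic energy, in the gas phase, at ωB97M-V/def2-TZVP//B3LYP-D3(BJ)/def2-SVP. For the saddle point the calculation gives a barrier that comes to 11.5 kcal/mol in electronic energy above the separated molecules at ωB97M-V/def2-TZVP//B3LYP-D3(BJ)/def2-SVP in the gas phase. On the height of that saddle point, the blind forecast of 15.0 kcal/mol for the barrier in electronic energy above the separated molecules at ωB97M-V/def2-TZVP//B3LYP-D3(BJ)/def2-SVP in the gas phase was 3.5 kcal/mol too high.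

The two partners also form a complex, and that minimum is a starting point of its own. The same saddle point then shows a barrier that comes to 21.0 kcal/mol in electronic energy above the complex of the two partners at ωB97M-V/def2-TZVP//B3LYP-D3(BJ)/def2-SVP in the gas phase. How far apart do the two zeros lie? Counted from the complex of the two partners the barrier in electronic energy at B3LYP-D3(BJ)/def2-SVP in the gas phase is 13.1 kcal/mol higher than counted from the separated molecules. The depth of the complex is no sharp number here: in a double-zeta basis close partners borrow each other's basis functions, and that lowers both the complex and the transition state by a few kcal/mol against the separated molecules.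

Now we keep every structure where it is and change the method. Level after level on the same structures (the saddle point and the minima on both sides, from B3LYP-D3(BJ)/def2-SVP), the barrier in electronic energy above the separated molecules in the gas phase reads 6.0 kcal/mol at B3LYP-D3(BJ)/def2-SVP, 5.4 kcal/mol at B3LYP-D3(BJ)/6-31G(d), 11.4 kcal/mol at B3LYP-D3(BJ)/def2-TZVP, 9.6 kcal/mol at PBE0-D3(BJ)/def2-TZVP and 11.5 kcal/mol at ωB97M-V/def2-TZVP. Taking the shifts in turn, set against B3LYP-D3(BJ)/def2-SVP, B3LYP-D3(BJ)/6-31G(d)//B3LYP-D3(BJ)/def2-SVP moves the barrier, counted from the separated molecules, by 0.6 kcal/mol: the two values count as about the same; both barriers are in electronic energy in the gas phase. Next, set against B3LYP-D3(BJ)/def2-SVP, B3LYP-D3(BJ)/def2-TZVP//B3LYP-D3(BJ)/def2-SVP raises the barrier, counted from the separated molecules, by 5.4 kcal/mol; both barriers are in electronic energy in the gas phase. Then, set against B3LYP-D3(BJ)/def2-SVP, PBE0-D3(BJ)/def2-TZVP//B3LYP-D3(BJ)/def2-SVP raises the barrier, counted from the separated molecules, by 3.6 kcal/mol; both barriers are in electronic energy in the gas phase.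

We end where the step leads. The two sides show a -54.6 kcal/mol reaction energy in electronic energy between the separate, relaxed molecules of the two sides at ωB97M-V/def2-TZVP//B3LYP-D3(BJ)/def2-SVP in the gas phase. The blind forecast of -40.0 kcal/mol for the reaction energy in electronic energy between the separate, relaxed molecules of the two sides at ωB97M-V/def2-TZVP//B3LYP-D3(BJ)/def2-SVP in the gas phase was 14.6 kcal/mol too high. The path has a -43.8 kcal/mol reaction energy in electronic energy between the minima at the two ends of the path at ωB97M-V/def2-TZVP//B3LYP-D3(BJ)/def2-SVP in the gas phase. The same minima give a -40.2 kcal/mol reaction energy in electronic energy between the minima at the two ends of the path at B3LYP-D3(BJ)/def2-SVP in the gas phase.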